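Good morning, everyone. Start with me at the reactant end of the path, where two separate molecules stand on the board. One is `C=C[C:4]#[N+:7][O-:1]`. Look at C4: it carries a vinyl group and is drawn with a triple bond to N7, and N7, with a positive formal charge, is joined to O1, with a negative formal charge. The other is `C[C:9](C(F)(F)F)=[O:8]`. Here C9 carries a methyl group and a trifluoromethyl group, and it is joined to O8 through a double bond. Now put both sides of the step on the board, with the same labels: `C=C[C:4]#[N+:7][O-:1].C[C:9](C(F)(F)F)=[O:8]>>C=C[C:4]1=[N:7][O:1][C@:9](C)(C(F)(F)F)[O:8]1`.

As drawn, from left to right, this step is a 1,3-dipolar cycloaddition of a nitrile oxide to a carbonyl group.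

Compare the two sides atom by atom, and you can do the bookkeeping yourself. C4-O8 forms. O1-C9 forms. On the right you find a ring of five atoms: C4, N7, O1, C9 and O8, in that order around the ring. C4-N7 is drawn triple on the left and double on the right. O8-C9 is drawn double on the left; on the right it drops to a single bond. The formal charges on N7 and O1 are gone from the drawing on the right. C9 has four neighbours there: the methyl group, the trifluoromethyl group, O1 and O8. The vinyl group stays on C4 on both sides. Those are the atoms to keep your eye on for the rest of this lecture.

Two conventions go on the board now. What follows is electronic energy at B3LYP-D3(BJ)/def2-SVP in the gas phase wherever nothing else is named, with each barrier counted from the complex of the two partners. And by bond order is meant the Wiberg bond order in the IAO basis, by charge the IAO charge.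

Now walk along the path with me. Where does the transition state lie? The transition state lies at 43% of the stretch of the path in which the bonds change. Put your finger on C4-O8 and O1-C9: at 43% of the stretch of the path in which the bonds change the electronic energy at B3LYP-D3(BJ)/def2-SVP in the gas phase is 14.7 kcal/mol above the complex of the two partners, with C4-O8 at 2.00 Å (bond order 0.29), O1-C9 at 2.06 Å (0.32). How high is the barrier? The calculation finds a 14.7 kcal/mol barrier in electronic energy above the complex of the two partners at B3LYP-D3(BJ)/def2-SVP in the gas phase. Right beside it stands a 14.6 kcal/mol barrier in electronic energy above the complex of the two partners at ωB97M-V/def2-TZVP//B3LYP-D3(BJ)/def2-SVP in the gas phase. How far have the two forming bonds come at the transition state? The two forming bonds have made 30% of their change in bond order at the transition state, on average: by that measure (under 40% early, over 60% late) it is early; where it lies on the way, in per cent of the stretch, is another measure. Along the path the bonds change in one stage.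

Move on and stay with C4-O8 and O1-C9: at 98% of the stretch of the path in which the bonds change the electronic energy at B3LYP-D3(BJ)/def2-SVP in the gas phase is 22.2 kcal/mol below the complex of the two partners, with C4-O8 at 1.41 Å (bond order 0.98), O1-C9 at 1.53 Å (0.86). Note that the point at 98% of that stretch is not the path's end: its energy stands 5.2 kcal/mol above the minimum at the product end of the path. For the whole step you have a reaction energy of -27.4 kcal/mol in electronic energy between the minima at the two ends of the path at B3LYP-D3(BJ)/def2-SVP in the gas phase. On the same geometries the more reliable ωB97M-V/def2-TZVP gives this step a reaction energy of -36.8 kcal/mol.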